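Which bonds change in this step, and what can be said of its barrier?

Look at what sits at the two ends of the carbon chain in the reaction as drawn: `Brc1ccc([C:7](=[CH2:4])/[CH:3]=[CH:6]\[CH:9]=[CH:11]/[CH3:10])cc1>>Brc1ccc(/[C:7]([CH3:4])=[CH:3]/[CH:6]=[CH:9]\[CH:11]=[CH2:10])cc1`. The step drawn here, read from left to right, is a [1,7]-sigmatropic hydrogen shift.

The reactant is a chain of seven carbons, read in the order C4, C7, C3, C6, C9, C11, C10, with double bonds between C4 and C7, between C3 and C6, and between C9 and C11. One end, C4, is a methylene end, doubly bonded to C7. Its neighbour C7 carries the para-bromophenyl group, so the aryl group stands one bond away from the carbon that receives the hydrogen. The other end, C10, is a methyl group on C11, and H10 is one of its three hydrogens. C3, C6, C9 and C11 each bear one hydrogen and no substituent. The bromine stands para to the chain on a benzene ring, and no bond of that ring changes.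

Now the changes along the chain. The C10-H10 bond breaks and the H10-C4 bond forms. C7-C4 drops to a single bond, C6-C3 drops to a single bond, and C11-C9 drops to a single bond. C3-C7 rises to a double bond, C9-C6 rises to a double bond, and C10-C11 rises to a double bond. Every carbon keeps its carbon neighbours. The product `[CH2:10]=[CH:11]/[CH:9]=[CH:6]\[CH:3]=[C:7](/[CH3:4])c1ccc(Br)cc1` has a new methyl group at C4, which C7 now bears beside the para-bromophenyl group, and a new methylene end at C10.

Geometries from B3LYP-D3(BJ)/def2-SVP; on them electronic energies in the gas phase, barriers from the reactant at its lowest located minimum. At B3LYP/def2-SVP this step's barrier is 19.8 kcal/mol, at B3LYP-D3(BJ)/def2-SVP 18.8 kcal/mol: a move by -1.0 kcal/mol. The 151 steps of its class computed alike show -2.3 kcal/mol in the median for that change, eight of ten between -5.0 kcal/mol and -0.9 kcal/mol: this step lies inside that span. The barrier at B3LYP/def2-SVP with the class's median added came within 2.7 kcal/mol of the barrier at B3LYP-D3(BJ)/def2-SVP in eight of ten or more of these steps: allow for as much on a next step of the class. For this step the sum is 17.5 kcal/mol and the barrier at B3LYP-D3(BJ)/def2-SVP 18.8 kcal/mol: 1.3 kcal/mol apart, within the allowance.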